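In `C[CH:1]=[O:5].C/[CH:3]=[CH:4]\N>>C[CH:1]1[O:5][CH:4](N)[CH:3]1C` the bonds to make are C1-C3 and O5-C4, and the double bonds that end up single are C4-C3 and C1-O5. What changes in this step is this: a carbon-carbon bond forms, a carbon-oxygen bond forms, a carbon-carbon double bond becomes a single bond and a carbon-oxygen double bond becomes a single bond; the class of this step holds steps that start from two molecules, taken from a public data set and computed anew, that share one pattern of such changes with it. Membership goes by the changing bonds and by which of them share an atom, not by what else the molecules bear; the largest member has 10 non-hydrogen atoms. One molecule, `C[CH:1]=[O:5]`, is acetaldehyde: C1 is the carbonyl carbon, carrying a methyl group and a hydrogen, and O5 is its oxygen, bonded to C1 alone. The other, `C/[CH:3]=[CH:4]\N`, is an alkene with an amino group on it: C3 carries a methyl group and a hydrogen, C4 carries the amino group and a hydrogen, and the methyl and amino groups are drawn cis across the double bond. Neither molecule has a formal charge as drawn. The pairing of ends goes like this: carbonyl carbon C1 joins C3, the alkene carbon with the methyl group, and carbonyl oxygen O5 joins C4, the alkene carbon with the amino group. At the saddle point the reacting atoms form a ring of four atoms. The product, `C[CH:1]1[O:5][CH:4](N)[CH:3]1C`, has a new four-membered ring of one oxygen and three carbons; in it C4 bears the ring oxygen and the amino group, while C1 and C3, now bonded to each other, each bear a methyl group. On geometries from B3LYP-D3(BJ)/def2-SVP throughout: electronic energies in the gas phase, with barriers from the separated molecules. Between B3LYP/def2-SVP and B3LYP-D3(BJ)/def2-SVP this step's barrier moves by -5.8 kcal/mol: from 41.0 kcal/mol to 35.2 kcal/mol. Over 193 steps of the class, computed alike, that change has a median of -5.7 kcal/mol; its middle eight tenths run from -7.1 kcal/mol to -4.8 kcal/mol: this step lies inside that span. Take the barrier at B3LYP/def2-SVP of a next step computed alike and add the median of its class; the barrier at B3LYP-D3(BJ)/def2-SVP should lie within 1.4 kcal/mol of that: it held in eight of ten or more of these steps. Left as it stands, this step's 41.0 kcal/mol at B3LYP/def2-SVP lies 5.8 kcal/mol from its barrier at B3LYP-D3(BJ)/def2-SVP; with the median added the sum reads 35.3 kcal/mol and misses by 0.1 kcal/mol: within the allowance. This step is itself among the 193 steps counted.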